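Notes to self on two small molecules. `[CH2:1]=[CH:3][CH:2]=[O:8]` carries an aldehyde: C2 is double-bonded to O8, and C2 is also joined to C3, which is double-bonded to the terminal methylene C1. So O8 and C1 are the two ends of a four-atom chain running O8, C2, C3, C1. `[CH2:5]=[CH:6]OCC` has two alkene carbons: C6 bears the ethoxy group through its oxygen, and C5 is the methylene end.

The products are six-membered rings, and there are two ways to pair the ends. Path 1 and path 2 form C1-C5 and O8-C6, which puts the ethoxy-bearing C6 next to the ring oxygen O8 in `CCO[C@@H:6]1[CH2:5][CH2:1][CH:3]=[CH:2][O:8]1` and `CCO[C@H:6]1[CH2:5][CH2:1][CH:3]=[CH:2][O:8]1`. These are mirror images, and each of the two paths gives both enantiomers. Path 3 and path 4 form C1-C6 and O8-C5, and both end at `CCO[C@H:6]1[CH2:1][CH:3]=[CH:2][O:8][CH2:5]1`, with C5 between O8 and C6. On all four paths C3-C2 rises to a double bond, while C1-C3, C2-O8 and C5-C6 each drop to a single bond. The reacting atoms form a ring of six atoms at every transition state. Within each pairing the paths go by different names: path 1 and path 3 are endo, path 2 and path 4 exo.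

The forecaster reasoned that this would be an inverse-demand hetero Diels-Alder reaction, with the aldehyde as the electron-poor four-atom part and the ether as the electron-rich two-atom part. The forecaster expected that the ethoxy group would make C5 the nucleophilic end and that C1 would be the electrophilic end. Path 1 and path 2 should use that match, and path 3 and path 4 should fight it. The forecaster judged that this effect would dominate and that endo would come below exo within each pair. The forecaster expected that the barriers would rise in the order path 1, path 2, path 3, path 4.

For the energies, the level is ωB97M-V/def2-TZVP//B3LYP-D3(BJ)/def2-SVP in the gas phase and the energies are given in electronic energy, unless something else is named; a barrier is counted from the separated molecules. As to the sequence of the four paths, the blind forecast that the barriers would rise in the order path 1, path 2, path 3 and path 4 holds as far as the calculation tells them apart: in rising order of the barrier in electronic energy above the separated molecules at ωB97M-V/def2-TZVP//B3LYP-D3(BJ)/def2-SVP in the gas phase: path 1, 17.9 kcal/mol, and path 2, 18.6 kcal/mol, about the same; path 3, 31.7 kcal/mol; path 4, 33.8 kcal/mol.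

Now the saddle points, one by one. The bond orders are of Wiberg's kind, in the IAO basis, at B3LYP-D3(BJ)/def2-SVP. On the side of the fork that closes C1-C5, the optimised structure of path 1 has 1.95 Å for C1-C5 and 2.50 Å for O8-C6 at the transition state of path 1. C1-C5 stands at 52% of its change in bond order, and O8-C6 stands at 16% of its change in bond order. At the transition state of path 1, O8-C6 is less advanced than C1-C5, and the transition state of path 1 is early.

Path 2 has 1.99 Å for C1-C5 and 2.41 Å for O8-C6 at the transition state of path 2. C1-C5 stands at 50% of its change in bond order, and O8-C6 stands at 17% of its change in bond order. At the transition state of path 2, C1-C5 is further along than O8-C6, and the transition state of path 2 is early.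

Then the other pairing, C1-C6 with O8-C5. Path 3 shows 1.99 Å for C1-C6 and 2.10 Å for O8-C5 at the transition state of path 3. C1-C6 stands at 50% of its change in bond order, and O8-C5 stands at 36% of its change in bond order. The transition state of path 3 is central.

Path 4 comes to 2.05 Å for C1-C6 and 2.03 Å for O8-C5 at the transition state of path 4. C1-C6 stands at 48% of its change in bond order, and O8-C5 stands at 41% of its change in bond order. The transition state of path 4 is central.

Back to the barriers, pair by pair. Within the pair that closes C1-C5, the barrier in electronic energy above the separated molecules at ωB97M-V/def2-TZVP//B3LYP-D3(BJ)/def2-SVP in the gas phase of path 1 and that of path 2 lie 0.7 kcal/mol apart, which counts as about the same. Path 1 and path 2 lie too close to name a winner. Across the fork, the barrier in electronic energy above the separated molecules at ωB97M-V/def2-TZVP//B3LYP-D3(BJ)/def2-SVP in the gas phase of path 1 lies 13.8 kcal/mol below that of path 3. For path 4, the barrier in electronic energy above the separated molecules at ωB97M-V/def2-TZVP//B3LYP-D3(BJ)/def2-SVP in the gas phase of path 4 lies 15.9 kcal/mol above that of path 1. A second set of numbers is worth keeping beside these: path 1 has a barrier of 10.7 kcal/mol in electronic energy above the separated molecules at B3LYP-D3(BJ)/def2-SVP in the gas phase on path 1. Path 3 has a barrier of 25.0 kcal/mol in electronic energy above the separated molecules at B3LYP-D3(BJ)/def2-SVP in the gas phase on path 3.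

Now the reaction energies, as computed. In rising order of the reaction energy in electronic energy between the separate, relaxed molecules of the two sides at ωB97M-V/def2-TZVP//B3LYP-D3(BJ)/def2-SVP in the gas phase: path 1, -33.7 kcal/mol, and path 2, -33.7 kcal/mol, about the same; path 3, -26.6 kcal/mol, and path 4, -26.6 kcal/mol, about the same. Does the reaction energy go along with the barrier here? Among the four paths, in every pair that differs in both, the lower barrier in electronic energy above the separated molecules at ωB97M-V/def2-TZVP//B3LYP-D3(BJ)/def2-SVP in the gas phase goes with the lower reaction energy between the separate, relaxed molecules of the two sides; in one further pair the barrier differs though the reaction energy does not.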